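`CC[C@:8]1(C)[CH2:9][CH:4]=[N:1]1>>CC/[C:8](C)=[N:1]\[CH:4]=[CH2:9]`

`Cc1ccc([C@@:8]2(C)[CH2:9][CH:4]=[N:1]2)cc1>>Cc1ccc(/[C:8](C)=[N:1]\[CH:4]=[CH2:9])cc1`

The pair shown is made of two reactions of a single class: each time, from left to right as drawn, a four-electron ring opening of a 1-azetine.

One group separates the two reactions: the ethyl member has an ethyl group on C8 where the 4-methylphenyl member has a 4-methylphenyl group. In each member the left-hand side is a four-membered ring that contains one nitrogen atom. Around that ring the atoms stand in the sequence C8, C9, C4, N1. The right-hand side of each member is an open chain with the sequence C9, C4, N1, C8. The bond changes are common to both members. C9-C8 breaks, and with it the ring is gone; no pair of atoms is newly joined. C9-C4 rises to a double bond, N1-C8 rises to a double bond, and C4-N1 drops to a single bond. The varied group sits directly on C8 on both sides, and C8 is an atom whose bonds change. On the left-hand side C8 is the ring carbon between C9 and N1; on the right-hand side it is the carbon double-bonded to N1. The ethyl group is attached through its methylene carbon, the 4-methylphenyl group through a carbon of its benzene ring, with its methyl group at the opposite ring position.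

The structures of reactants and products were optimised once, at B3LYP-D3(BJ)/def2-SVP, and their harmonic frequencies come from that level too; lower means further towards the negative; at 1.0 kcal/mol or less apart, two reaction energies are too close to call; the reaction energies compared come from the single level B3LYP-D3(BJ)/def2-SVP, for the gas phase; one definition serves both members: right-hand side less left-hand side, taken between the reactant and the product, each at its lowest located minimum; in the free energies the temperature is 298.15 K and each molecule is an ideal gas at 1 atm. In electronic energy the reaction energy of the ethyl member is -8.9 kcal/mol and that of the 4-methylphenyl member -10.2 kcal/mol; the two differ by 1.3 kcal/mol, with the 4-methylphenyl member the lower. The ethyl member has a reaction energy of -11.1 kcal/mol in free energy, the 4-methylphenyl member one of -11.7 kcal/mol: a difference of 0.6 kcal/mol, too close to call. The difference, the 4-methylphenyl member's reaction energy less the ethyl member's, is what a formal exchange would cost or give: the 4-methylphenyl member's reaction forwards together with the ethyl member's backwards. As the kind of energy changes, the ethyl member's reaction energy shifts by -2.2 kcal/mol, the 4-methylphenyl member's by -1.5 kcal/mol; the difference was -1.3 kcal/mol and becomes -0.6 kcal/mol: a change of 0.7 kcal/mol. In this class, where 313 pairs of 264 reactions are counted, this change of the kind of energy shifts a reaction energy by 1.5 kcal/mol and the difference within a pair by 0.4 kcal/mol, median sizes; in eight pairs out of ten the difference changes by at most 1.0 kcal/mol; for the 232 pairs that can be ranked in electronic energy, the ranking in free energy is the same in 198, reversed in none and too close to call in 34; this pair was itself counted for the class. For one more pair from the class, the difference in free energy can be put equal to the one in electronic energy, a rule that is off by 1.0 kcal/mol or less eight times out of ten; the lower member stays the lower in 198 of 232 pairs that can be ranked; single reaction energies are shifted at least twice as much, 1.5 kcal/mol against 0.4 kcal/mol in the median; agreement between the two settings is counted; the accuracy of the harmonic treatment is a separate matter. This pair's own difference changes by 0.7 kcal/mol between the two settings, within the rule's 1.0 kcal/mol; the ranking that can be given in electronic energy, with the 4-methylphenyl member lower, is too close to call in free energy.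

How often such an estimate holds was counted on some computed cases of the class; for further cases it may hold less often.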